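`c1csc(/[CH:4]=[CH:7]/[CH:1]=[CH2:5])c1.C[C:3]#[C:6]C#N>>C[C:3]1=[C:6](C#N)[CH2:5][CH:1]=[CH:7][C@@H:4]1c1cccs1`

`C/[CH:4]=[CH:7]/[CH:1]=[CH2:5].C[C:3]#[C:6]C#N>>C[C@@H:4]1[CH:7]=[CH:1][CH2:5][C:6](C#N)=[C:3]1C`

As drawn, from left to right, either reaction is a Diels-Alder reaction with an alkyne as the dienophile.

One group is changed: C4 of the diene carries a 2-thienyl ring in the 2-thienyl member and a methyl group in the methyl member. The thienyl ring is a five-membered ring with one sulfur, joined to C4 through the carbon next to that sulfur. Everything else in the two drawings is shared, so I describe it once.

The diene is an open chain of four carbons, in the order C5, C1, C7, C4. C5 is a bare methylene end, and C4 is the end with the varied group. The double bonds are C5-C1 and C7-C4, with C1-C7 single between them. The partner is an alkyne with a triple bond C6-C3. C3 carries a methyl group and C6 a cyano group.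

Two bonds form, C5-C6 and C4-C3, and none is marked as breaking. C5-C1 drops to a single bond, C7-C4 drops to a single bond, and C1-C7 rises to a double bond. C6-C3 ends up double. The varied group therefore stands directly on a reacting atom, C4, which gains the bond to C3.

Each product is a ring of six carbons with double bonds C1-C7 and C6-C3, a methylene at C5, and the varied group on C4.

Each structure is optimised at B3LYP-D3(BJ)/def2-SVP, and the harmonic frequencies are computed on it at the same level; a barrier means, for both members, the height above the separated molecules; the level and the medium stay the same throughout: B3LYP-D3(BJ)/def2-SVP, in the gas phase; two barriers that lie 1.0 kcal/mol or less apart count as too close to call; the free energies are for 298.15 K, each molecule taken as an ideal gas at 1 atm; two freely moving molecules have become one body at the saddle point, which trades translation and rotation for vibration, and the free energy counts this trade where the electronic energy does not.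

The 2-thienyl member comes to a barrier of 16.6 kcal/mol in electronic energy, the methyl member to one of 18.7 kcal/mol: the two lie 2.1 kcal/mol apart, and the 2-thienyl member has the lower barrier.

In free energy one finds a barrier of 30.5 kcal/mol for the 2-thienyl member and of 32.2 kcal/mol for the methyl member; the gap is 1.7 kcal/mol, and the lower barrier is the 2-thienyl member's.

From electronic energy to free energy the 2-thienyl member's barrier moves by +13.9 kcal/mol and the methyl member's by +13.5 kcal/mol: the gap (the methyl member's barrier less the 2-thienyl member's) goes from +2.1 kcal/mol to +1.7 kcal/mol and so moves by 0.4 kcal/mol.

Among 215 counted pairs that 239 reactions of the class form, by size, the median move is 12.5 kcal/mol for a barrier and 0.4 kcal/mol for a gap, and eight gaps of ten move by 0.7 kcal/mol or less; the order that is called in electronic energy, in 138 pairs, stands in free energy in 126, is turned round in none and is too close to call in 12; the class's count takes in this pair too.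

If a further pair of this class is in question, the gap in electronic energy stands for the gap in free energy, give or take 0.7 kcal/mol in eight cases of ten; against a gap's 0.4 kcal/mol, a barrier's own median move is 12.5 kcal/mol: twice as much or more; these numbers are on the change of the kind of energy alone, not on how true the harmonic treatment is.

For this pair the gap's move is 0.4 kcal/mol: within the 0.7 kcal/mol that covers eight cases of ten; and the order stands: the lower barrier is the 2-thienyl member's in electronic energy and in free energy.

How often such an estimate holds was counted on some computed cases of the class; for further cases it may hold less often.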